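`COC(OC)c1cc[c:8]([O:9][C:7](C)=[S:2])cc1`

C8-S2 has to form and C8-O9 has to break; take nobody's word for that, and read it off the drawn step: `COC(OC)c1cc[c:8]([O:9][C:7](C)=[S:2])cc1>>COC(OC)c1cc[c:8]([S:2][C:7](C)=[O:9])cc1`. On the left, C8 is a ring carbon that carries O9, O9 carries C7, and C7 carries a methyl group and a double bond to S2. On the right, C8 carries S2, S2 carries C7, and C7 carries the same methyl group and a double bond to O9. Check the other atoms on both sides: the ring is drawn alike, and so is the group opposite C8, a carbon with two methoxy groups. The left and right structures therefore differ only in how C8, O9, C7 and S2 are joined. O9-C7 rises to a double bond and C7-S2 drops to a single bond, and C7 keeps both neighbours. On the left, S2 is three bonds from C8, through C7 and O9.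

The step drawn here, read from left to right, is a 1,3 shift of an aryl group from oxygen to sulfur in O-aryl thiono compounds.

Claims about these atoms need numbers, and numbers need terms. Charges are IAO charges and bond orders are Wiberg bond orders in the IAO basis. What follows is electronic energy at B3LYP-D3(BJ)/def2-SVP in the gas phase, with each barrier counted from the minimum at the reactant end of the path, wherever nothing else is named. The path runs in one stage.

C8 is bonded to O9 on the left and to S2 on the right. The atom to watch is C8. How far from C8 is S2 at a point on the climb, and what bond order does C8-O9 keep there? At 26% of the stretch of the path in which the bonds change, the electronic energy at B3LYP-D3(BJ)/def2-SVP in the gas phase is 33.0 kcal/mol above the minimum at the reactant end of the path, with C8-S2 at 2.43 Å (bond order 0.22), C8-O9 at 1.65 Å (0.74).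

Where, in all this change at C8, does the transition state lie? 49% of the stretch of the path in which the bonds change lies before the transition state. How much of the change in bond order at C8-S2 and C8-O9 has been made there? The two forming and breaking bonds have made 54% of their change in bond order at the transition state, on average: by that measure (under 40% early, over 60% late) it is central; where it lies on the way, in per cent of the stretch, is another measure. What does that saddle point between S2 and O9 cost? The calculation finds a barrier of 41.9 kcal/mol at B3LYP-D3(BJ)/def2-SVP in the gas phase, in electronic energy, above the minimum at the reactant end of the path, and beside it stands a barrier of 43.9 kcal/mol at ωB97M-V/def2-TZVP//B3LYP-D3(BJ)/def2-SVP in the gas phase, in electronic energy, above the minimum at the reactant end of the path.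

Take nothing on trust at C8-O9: what bond order remains there further along the stretch? At 96% of the stretch of the path in which the bonds change, the electronic energy at B3LYP-D3(BJ)/def2-SVP in the gas phase is 15.0 kcal/mol above the minimum at the reactant end of the path, with C8-S2 at 1.99 Å (bond order 0.94), C8-O9 at 2.27 Å (0.04). From the point at 96% of that stretch the energy has 26.0 kcal/mol yet to fall to the minimum at the product end of the path. The whole step has a reaction energy of -11.0 kcal/mol at B3LYP-D3(BJ)/def2-SVP in the gas phase, in electronic energy, between the minima at the two ends of the path.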